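Two bonds have to be made in `[CH:5]#[N+:4][O-:8].FC(F)(F)Oc1ccc([C:2]#[N:9])cc1>>FC(F)(F)Oc1ccc(-[c:2]2[o:8][n:4][cH:5][n:9]2)cc1`: C5-N9 and O8-C2. This is the hydrogen member of a series of four, and the same two new bonds appear in every member. Both join atoms of different reactants: C5 and O8 belong to the molecule that varies, N9 and C2 to the one that stays. C5-N4 and N9-C2, each drawn as a triple bond in its reactant, end up as bonds of the product ring, in which C2, O8, N4, C5 and N9 make a ring of five atoms. N4-O8, already present in the varied reactant, is part of that ring. At the transition state the reacting atoms form a ring of five atoms in all four members.

What differs from member to member? The molecule `[N:9]#[C:2]c1ccc(OC(F)(F)F)cc1` is common to all four: its cyano group supplies C2 and N9, and a trifluoromethoxy group stands para to that group on the benzene ring. The change sits in the other reactant, on C5 itself, the atom that receives the new bond to N9. The hydrogen member has `[CH:5]#[N+:4][O-:8]`, with a hydrogen on C5. In the other three a carbon stands on C5: `C=C[C:5]#[N+:4][O-:8]` in the vinyl member, `[O-:8][N+:4]#[C:5]C(F)(F)F` in the trifluoromethyl member and `C[C:5]#[N+:4][O-:8]` in the methyl member. As drawn, then, the series falls into one member with hydrogen on C5 and three with carbon on C5. Within those three, the trifluoromethyl member carries three fluorine atoms on that carbon, the methyl member three hydrogen atoms, and the vinyl member a carbon-carbon double bond.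

Three things are open: how high each barrier stands, how far each new bond has come at the transition state, and whether either new distance goes with the barrier.

How high, then, is each barrier? Unless something else is named, an energy here is an electronic energy at ωB97M-V/def2-TZVP on geometries from B3LYP-D3(BJ)/def2-SVP in the gas phase, and a barrier is counted from the separated molecules. In the calculation, the barrier in electronic energy above the separated molecules at ωB97M-V/def2-TZVP//B3LYP-D3(BJ)/def2-SVP in the gas phase for the hydrogen member, 15.5 kcal/mol, is higher than that for the vinyl member, 12.0 kcal/mol. For the two remaining members, the barrier in electronic energy above the separated molecules at ωB97M-V/def2-TZVP//B3LYP-D3(BJ)/def2-SVP in the gas phase for the trifluoromethyl member, 13.3 kcal/mol, and that for the methyl member, 12.5 kcal/mol, are about the same.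

How far has the reaction come at the saddle point? By bond order is meant the Wiberg bond order in the IAO basis, at B3LYP-D3(BJ)/def2-SVP. The transition state is early in all four members. How does that divide between the two new bonds? C5-N9 has made 27% of its change in bond order at the transition state of the hydrogen member, and O8-C2 has made 16% of its change in bond order. The vinyl group on C5 comes next: C5-N9 has made 26% of its change in bond order at the transition state of the vinyl member, and O8-C2 has made 17% of its change in bond order. The trifluoromethyl group gives a third pair of values: C5-N9 has made 28% of its change in bond order at the transition state of the trifluoromethyl member, and O8-C2 has made 13% of its change in bond order. With the methyl group on C5, C5-N9 has made 25% of its change in bond order at the transition state of the methyl member, and O8-C2 has made 19% of its change in bond order.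

Now the distances, beginning at the atom that bears the varied group. The optimised structures have C5-N9 measuring 1.99 Å at the transition state of the hydrogen member and C5-N9 measuring 2.02 Å at the transition state of the vinyl member. The two remaining structures have C5-N9 measuring 1.94 Å at the transition state of the trifluoromethyl member and C5-N9 measuring 2.03 Å at the transition state of the methyl member. Does the C5-N9 distance go along with the barrier in these four members?

Among the four members, in two of the three pairs that differ in both, the lower barrier in electronic energy above the separated molecules at ωB97M-V/def2-TZVP//B3LYP-D3(BJ)/def2-SVP in the gas phase goes with the longer C5-N9 distance at the transition state, in the other one with the shorter: the two do not go one way together; in one further pair the barrier differs though that distance does not.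

Next comes O8-C2, the second new bond of the ring. In rising order of the length of O8-C2 at the transition state: the methyl member, 2.25 Å; the vinyl member, 2.29 Å; the hydrogen member, 2.37 Å; the trifluoromethyl member, 2.54 Å. Does this distance go along with the barrier?

Among the four members, in three of the four pairs that differ in both, the lower barrier in electronic energy above the separated molecules at ωB97M-V/def2-TZVP//B3LYP-D3(BJ)/def2-SVP in the gas phase goes with the shorter O8-C2 distance at the transition state, in the other one with the longer.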